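`[H]/N=[C:3](\[NH2:4])[CH:1](O)[C:6](C)=[CH2:9]>>C[C:6]([CH3:9])=[CH:1]O.N=[C:3]=[NH:4]` Of the carbon-carbon bond between the carbinol carbon and the amidine carbon and the bond between the amino nitrogen and its migrating hydrogen, which has come furthest at the transition state?

As drawn, the reactant `[H]/N=[C:3](\[NH2:4])[CH:1](O)[C:6](C)=[CH2:9]` joins an amidine group and an isopropenyl group through a carbon that bears a hydroxyl group. The products are the enol `C[C:6]([CH3:9])=[CH:1]O` and the carbodiimide `N=[C:3]=[NH:4]`. C9-H4 forms, while N4-H4 and C1-C3 break, and the reacting atoms make a ring of six atoms at the transition state. For the fragments the calculation finds that the product end of the path is one complex in which the product molecules lie side by side.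

Bond by bond, the Wiberg order (IAO basis, at B3LYP-D3(BJ)/def2-SVP) at the reactant end of the path, then at the transition state, then at the product end: C9-H4 0.00, 0.64, 0.95; N4-H4 0.89, 0.22, 0.00; C1-C3 0.93, 0.75, 0.00; C3-N4 1.19, 1.42, 1.91; C1-C6 0.98, 1.10, 1.78; C6-C9 1.91, 1.30, 1.03. With the amino hydrogen H4 on its way to the methylene end of the isopropenyl group, among the bonds that form or break the one furthest along at the transition state is N4-H4, which breaks, at 75% of its change in bond order; the one least far along is C1-C3, which breaks, at 19%. A synchronicity of 1 would mean that the bonds that form or break (C9-H4, N4-H4 and C1-C3) have all gone through the same share of their change in bond order at the transition state; it is 0.68, and the bonds that only change their order are not counted in it.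

In e, and once more in the order reactant end of the path, transition state, product end, the named atoms bear these IAO charges, at B3LYP-D3(BJ)/def2-SVP: H4 0.27, 0.21, 0.13; N4 -0.49, -0.60, -0.46; C3 0.25, 0.25, 0.36; C1 0.08, 0.07, 0.05; C6 0.03, 0.20, -0.07; C9 -0.32, -0.41, -0.39. C6 is the central carbon of the isopropenyl group, bonded to a methyl group and to the carbinol carbon, and N4 is the amino nitrogen of the amidine group; at the transition state C6 is more positive than at the reactant end of the path, by 0.17 e, and than at the product end, by 0.27 e; at the transition state N4 is more negative than at the reactant end of the path, by 0.11 e, and than at the product end, by 0.14 e. Summed without regard to sign, the charge on the named atoms is larger at the transition state than at either end of the path. Reactant end of the path, transition state, product end: in that order, the sum of the Wiberg orders of the changing bonds that end at one atom: C6 (C1-C6 and C6-C9): 2.89, 2.40, 2.81, the transition state's the lowest of the three; N4 (N4-H4 and C3-N4): 2.08, 1.64, 1.91, the transition state's the lowest of the three. Lowest at the transition state, by 0.10 or more against both ends, in 84, neither lowest nor highest by that much in 15, highest in 1: that is how the sum of the orders of an atom's changing bonds stands in every 100 labelled carbon and hydrogen atoms, in the steps computed for this set as this one was, that have two or more such bonds and are more positive at the transition state than at either end of the path; C6 is among the 84 with the lowest sum at the transition state.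

For the fragmentation of the hydroxy amidine through this ring of six atoms the computed climb is a barrier of 56.1 kcal/mol in electronic energy above the minimum at the reactant end of the path at ωB97M-V/def2-TZVP//B3LYP-D3(BJ)/def2-SVP in the gas phase.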